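Notes to self on the ring opening of `C[C@@]1(O)C[N@+:1]2(C)[CH-:7][C@H:9]12` to `CC1(O)C[N:1](C)[CH:7]=[CH:9]1`.

What the drawing shows. N1, C7 and C9 make a three-membered ring. N1 is a quaternary nitrogen with a formal positive charge; it carries a methyl group and a ring methylene besides its links to C7 and C9. C7 is the carbanion carbon: one hydrogen, a formal negative charge, bonded only to N1 and C9 among the heavy atoms. C9 also has one hydrogen, and its third heavy neighbour is the carbon that bears the methyl and hydroxyl groups. That carbon, the methylene, N1 and C9 make a four-membered ring, which shares the N1-C9 edge with the small ring. So the reactant is two fused rings with opposite formal charges on neighbouring atoms.

In the product both formal charges are gone. N1-C9 breaks, and the two fused rings become one five-membered ring. C7-C9 rises to a double bond. N1 ends as a neutral amine nitrogen attached to the alkene carbon C7. The three reacting atoms are the three-membered ring itself, and the carbon with the hydroxyl group keeps all its neighbours.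

Questions for the walk along the path. How long is N1-C9 at a point on the way up, and what does the energy stand at there? Where does the transition state lie? How high is the barrier? How much of N1-C9 is left near the product end of the stretch?

Conventions, stated once: energies are given in electronic energy at B3LYP-D3(BJ)/def2-SVP in the gas phase, unless something else is named, and a barrier is counted from the minimum at the reactant end of the path; bond orders are Wiberg bond orders in the IAO basis and charges are IAO charges.

As for the overall form, the path runs in one stage.

Start on the reactant side and look at the shared edge of the two rings. The calculation gives that 29% into the stretch of the path in which the bonds change, the electronic energy at B3LYP-D3(BJ)/def2-SVP in the gas phase stands at 9.8 kcal/mol above the minimum at the reactant end of the path; N1-C9 is 1.66 Å long (bond order 0.75).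

Next thing to look for is the top. According to the calculation, the transition state lies at 63% of the stretch of the path in which the bonds change, and N1-C9 is half changed at 63% of that stretch. Judged by how far the bond changes have come, the transition state is central.

Now the height. The calculation gives a barrier of 14.7 kcal/mol in electronic energy above the minimum at the reactant end of the path at B3LYP-D3(BJ)/def2-SVP in the gas phase. A single point on the same geometries gives a barrier of 16.8 kcal/mol in electronic energy above the minimum at the reactant end of the path at ωB97M-V/def2-TZVP//B3LYP-D3(BJ)/def2-SVP in the gas phase.

Last, go past the top toward the five-membered ring and look at the same pair of atoms again. In the calculation, 94% into the stretch of the path in which the bonds change, the electronic energy at B3LYP-D3(BJ)/def2-SVP in the gas phase stands at 9.5 kcal/mol above the minimum at the reactant end of the path; N1-C9 is 1.92 Å long (bond order 0.22).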